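The forecaster thought at once of a ring closure across the ends of a conjugated chain. The starting material is `C/[N:9]=[C:4](N)\[N:8]=[N:5]\N`. In it the methyl-bearing N9 is double-bonded to C4, C4 carries an amino group and is joined to N8, and N8 is double-bonded to N5, which carries the second amino group. The ring compound is `C[n:9]1[n:5](N)[n:8][c:4]1N`, a ring of four atoms as drawn, with three nitrogens and one carbon. The bond N5-N9 forms, and the methyl group and both amino groups stay where they are.

The forecaster reasoned that closing so small a ring from a conjugated chain would run against the easy direction. It thought that neighbouring lone pairs on the ring nitrogens would repel one another once pushed close. The forecaster argued that the conjugation of the open chain would be given up on closure. In the forecaster's view the amino group on C4 would feed electron density into the neighbouring double bond, and that should make the open form the comfortable one. The forecaster pictured the amino group on N5 having to turn past the forming bond, which it thought would add cost at the top of the path. From all this it expected a climb well above that of ordinary closures to bigger rings.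

On the look of the saddle point, the forecaster reasoned that an energy-consuming step should have a transition state like the ring compound. It expected the two end nitrogens to be close already, at a distance like that of a stretched single bond. The forecaster concluded that the transition state would be late.

Now to what the calculation gives for the energy, with the convention stated once: barriers are counted from the minimum at the reactant end of the path; unless something else is named they are given in electronic energy, in the gas phase, at ωB97M-V/def2-TZVP//B3LYP-D3(BJ)/def2-SVP. The optimised saddle point, where the reacting atoms form a ring of four, has a single imaginary frequency of 237i cm-1, and the path has a single stage. The climb to it is a barrier in electronic energy above the minimum at the reactant end of the path at ωB97M-V/def2-TZVP//B3LYP-D3(BJ)/def2-SVP in the gas phase that comes to 48.2 kcal/mol. On the height, the blind forecast of 45.0 kcal/mol for the barrier in electronic energy above the minimum at the reactant end of the path at ωB97M-V/def2-TZVP//B3LYP-D3(BJ)/def2-SVP in the gas phase was 3.2 kcal/mol too low. The ring compound itself lies at a reaction energy of 37.1 kcal/mol in electronic energy between the minima at the two ends of the path at ωB97M-V/def2-TZVP//B3LYP-D3(BJ)/def2-SVP in the gas phase.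

Next the new bond. The computed geometry has N5-N9 measuring 2.04 Å at the transition state, against N5-N9 measuring 1.55 Å at the product end of the path. The blind forecast of 1.85 Å for N5-N9 at the transition state was 0.19 Å too short.

How far have the bonds come at that point? A word on terms: by bond order is meant the Wiberg bond order in the IAO basis, by charge the IAO charge, at B3LYP-D3(BJ)/def2-SVP. The ring at the saddle point shows N5-N9 with a bond order of 0.49 at the transition state and N8-N5 with a bond order of 1.09. On the carbon side stand C4-N9 with a bond order of 1.17 and C4-N8 with a bond order of 1.50. The charges on the two nitrogens that join can be read in pairs. For the methyl-bearing end the calculation finds a charge of -0.37 e on N9 at the reactant end of the path and a charge of -0.38 e on N9 at the transition state. The other end has a charge of -0.01 e on N5 at the reactant end of the path and a charge of 0.01 e on N5 at the transition state. As a share of its whole change, N5-N9 stands at 54% of its change in bond order. As for where the saddle point sits along the path, the blind forecast that the transition state would be late does not hold: the transition state is central.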